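`[CH2:6]=[S+:2][O-:7].O=C/[CH:4]=[CH:1]/c1ccco1`

An aldehyde group sits on C4 and a furan ring on C1, and these two carbons share the double bond of the alkene in the reaction as drawn: `[CH2:6]=[S+:2][O-:7].O=C/[CH:4]=[CH:1]/c1ccco1>>O=C[C@@H:4]1[O:7][S:2][CH2:6][C@H:1]1c1ccco1`. As drawn, from left to right, this step is a 1,3-dipolar cycloaddition of a sulfine (a thiocarbonyl oxide) to an alkene.

What is the sulfine here? It is `[CH2:6]=[S+:2][O-:7]`, a chain of three heavy atoms with the methylene end C6 at one terminus, S2 in the middle and O7 at the other terminus. S2 carries a formal positive charge and O7 a formal negative charge. C6 bears two hydrogens and no other group.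

What is its partner? It is `O=C/[CH:4]=[CH:1]/c1ccco1`, an open chain with a trans double bond between C4 and C1. C4 bears one hydrogen and the aldehyde group. C1 bears one hydrogen and the furan ring, attached through the ring carbon next to the ring oxygen.

Which atoms join? The two termini of the sulfine meet the two alkene carbons. C6-C1 forms, linking the methylene end to the carbon with the furan ring. O7-C4 forms, linking the oxygen to the carbon with the aldehyde group.

Which drawn double bonds are lost? C6-S2 drops to a single bond, and C1-C4 drops to a single bond.

What is new in the product? `O=C[C@@H:4]1[O:7][S:2][CH2:6][C@H:1]1c1ccco1` contains a five-membered ring with sulfur and oxygen as neighbours, and its formal charges are gone. C4 now bears O7 beside the aldehyde group, and C1 bears C6 beside the furan ring. Both carbons are drawn as stereocentres.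

Geometries from B3LYP-D3(BJ)/def2-SVP; on them electronic energies in the gas phase, barriers from the separated molecules. The path computed for this step runs through the endo saddle point. The barrier of this step: 22.3 kcal/mol at B3LYP/def2-SVP; 13.8 kcal/mol at B3LYP-D3(BJ)/def2-SVP; the move, -8.5 kcal/mol. Over 423 steps of the class, computed alike, that change has a median of -10.3 kcal/mol; its middle eight tenths run from -12.4 kcal/mol to -8.1 kcal/mol: this step lies inside that span. The barrier at B3LYP/def2-SVP with the class's median added came within 2.2 kcal/mol of the barrier at B3LYP-D3(BJ)/def2-SVP in eight of ten or more of these steps: allow for as much on a next step of the class. Tried on this step: 12.0 kcal/mol expected, 13.8 kcal/mol found at B3LYP-D3(BJ)/def2-SVP: off by 1.8 kcal/mol, inside the allowance. Oxidised sulfur needs a larger basis than def2-SVP. On the same geometries the more reliable ωB97M-V/def2-TZVP gives this step a barrier of 24.0 kcal/mol.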